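Problem. Take the step `C/[N:6]=[C:1](\C)[NH:3][CH3:7]>>[H]/[N:3]=[C:1](\C)[N:6](C)[CH3:7]`. How high is the barrier above the reactant, and where between the two sides does the transition state stand? The energies are electronic energies at B3LYP-D3/TZVP in the gas phase, each side as the set optimised it: the energies and the saddle point come from the RGD1 data set, which assigned the saddle point to this reaction with a trained classifier and reports no path followed from it at a DFT level. Ours are the bond orders (Wiberg, IAO basis) and the IAO charges, at B3LYP-D3(BJ)/def2-SVP on the set's geometries.

I read the structures before anything else. In the reactant, C1 carries a methyl group and two nitrogens. N6 is drawn doubly bonded to C1 and bears one methyl group. N3 is drawn singly bonded to C1 and bears a hydrogen and the methyl carbon C7. In the product, C7 is bonded to N6, which now holds two methyl groups. N3 keeps its hydrogen and is drawn doubly bonded to C1. I commit to the bond list. C7-N6 forms. C7-N3 breaks. N3-C1 rises to a double bond. C1-N6 drops to a single bond. The hydrogen stays on N3 on both sides.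

Which atoms make up the reacting ring? C7, N3, C1 and N6: a ring of four atoms at the transition state, with the methyl carbon held between the two nitrogens.

How is C7 placed between N3 and N6 there? The optimised saddle point has C7-N6 at 2.14 Å and C7-N3 at 2.13 Å at the transition state. What do the bond orders say of the two? I find a C7-N6 bond order of 0.43 and a C7-N3 bond order of 0.45. And the two bonds from C1 to the nitrogens? The calculation gives an N3-C1 bond order of 1.47 and a C1-N6 bond order of 1.47.

What kind of transition state is this, then? On the shares: on average the two forming and breaking bonds stand at 49% of their change in bond order. On the position: the transition state is central.

How do the two sides compare in energy? Computed, the step has a reaction energy of 0.1 kcal/mol.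

How high is the climb? The saddle point stands for a 70.8 kcal/mol barrier above the reactant. For the way back there is a reverse barrier above the product that comes to 70.7 kcal/mol.

Answer: a barrier of 70.8 kcal/mol above the reactant at B3LYP-D3/TZVP; a central transition state.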